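`FC(F)(F)c1cccc(-n2cc3c(n2)CCC[C:6]3=[O:2])c1.[RuH:1]<-1<-2<-3<-4<-56(<-[cH]7[cH]1[cH]2[cH]3[cH]4[cH]57)<-[NH:5](CC[O]6)C`

The organic partner is a ketone: C6 is bound to O2 and to a pyrazole carbon, inside a six-membered ring fused to that pyrazole, and a trifluoromethylphenyl group sits on the far pyrazole nitrogen. Its partner is a ruthenium complex, drawn here with the whole step: `FC(F)(F)c1cccc(-n2cc3c(n2)CCC[C:6]3=[O:2])c1.[RuH:1]<-1<-2<-3<-4<-56(<-[cH]7[cH]1[cH]2[cH]3[cH]4[cH]57)<-[NH:5](CC[O]6)C>>FC(F)(F)c1cccc(-n2cc3c(n2)CCC[C@@H:6]3[OH:2])c1.[Ru:1]<-1<-2<-3<-4<-56(<-[cH]7[cH]1[cH]2[cH]5[cH]4[cH]73)[O]CC[N:5]6C`. The change drawn is a transfer of two hydrogens, one from ruthenium and one from nitrogen, to a carbonyl group. By the drawing, C6-H1 and O2-H5 form, and Ru1-H1 and N5-H5 break. Behind both geometries and energies stands the neural network potential OrbMol v2. At the start Ru1 carries benzene and an amino alkoxide. H1 sits on the metal as well, and H5 sits on N5, which also carries a methyl group. The two drawn molecules make up one complex at the start and at the end. The aromatic ring on C6 faces the ring ligand of Ru1, and the opposite arrangement was not computed.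

The forecaster had the structures, the type of step, the method and a remark on the start, and no number. The forecaster judged the hydride on Ru1 quite hydridic, pushed by the strongly donating alkoxide and the neutral benzene ring, and it expected H5, a moderately acidic proton, to be hydrogen-bonded to O2 already in the first minimum, leaving no cost of bringing the partners together in the barrier. It reasoned that C6 was a poor electrophile, as the electron-rich pyrazole donates into the carbonyl, a conjugation the reduction gives up, with the electron-poor trifluoromethylphenyl group offsetting this only a little. It credited the contact between the aromatic ring on C6 and the benzene ligand with some help at the saddle point, though part of that contact was probably present at the start too. It expected a concerted but uneven transfer, H1 well ahead of H5, with O2 turning alkoxide-like while still held by H5, and it judged that the hydrogen bond made up for the charge separation. For the second minimum it reasoned that the unsaturated metal and amido nitrogen gained partial relief from nitrogen donation and from a hydrogen bond with the new alcohol, but that the lost metal-hydride bond and lost conjugation left the step mildly uphill. From that uphill step it judged the saddle point somewhat late.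

Now the calculation. OrbMol v2 imitates ωB97M-V/def2-TZVPD; a small network trained at this level on similar steps corrected the electronic energies. Zero-point energy is not part of the electronic energies, while a hydrogen moves in this step. Gas-phase electronic energy is meant, measured from the starting form. The calculation finds a saddle point 16.7 kcal/mol above the start. The barrier is counted from one arrangement and conformer of the partners, and a lower one is not ruled out. The guess for the barrier, 9.0 kcal/mol, lay 7.7 kcal/mol too low. The second minimum sits 6.0 kcal/mol above the first. That leaves a return barrier of 10.7 kcal/mol. The guess of 5.0 kcal/mol for end minus start turned out 1.0 kcal/mol too low.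

What does the top of the climb look like? At the transition state C6-H1 comes to 1.20 Å, and Ru1-H1 is 1.95 Å at the saddle point. At the transition state the hydride lies nearer to carbon than to the metal but still bridges both, and the proton is on the move. On C6-H1 at the saddle the forecaster said 1.50 Å, which is 0.30 Å too long. The guess for Ru1-H1 in the transition state, 1.72 Å, came out 0.23 Å too short. Now the other side of the transfer. O2-H5 reads 1.32 Å at the transition state, and N5-H5 is 1.18 Å at the saddle. The frame around the moving hydrogens comes next. At the saddle point O2-C6 reads 1.33 Å, and Ru1-N5 is 2.10 Å in the transition structure. The angles finish the picture. At the saddle point the angle Ru1-H1-C6 comes to 151°, and the angle N5-H5-O2 measures 171° at the saddle point.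

Notes to finish. No bond lengths are given for the start and the end, as too few were checked. A stop on the way, at an ion pair in which only the hydride has moved, is not ruled out by this method, and it would mean a second saddle point. Just this step of the cycle was computed.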